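The forecaster thought at once of a formyl group walking across a three-carbon unit. That much is plain from the drawing. In the reactant `C/[C:5](=[CH:2]/[OH:6])[C:4](=[O:7])[CH:8]=O` the formyl carbon C8 hangs on the ketone carbon C4, and C4 is joined through C5 to the enol carbon C2, which carries the hydroxyl oxygen O6. In the product `C[C:5](=[C:4]=[O:7])[CH:2]([OH:6])[CH:8]=O` the formyl group sits on C2. C4-C8 breaks and C8-C2 forms. What stays at C4 is C5 on one side and O7 on the other. C4-C5 rises to a double bond and C5-C2 drops to a single bond, which leaves a ketene next to a carbon that bears four single bonds.

The forecaster reasoned that C8 has to bridge C4 and C2 across the pivot C5 in a tight arrangement of four atoms. It thought that a shift of this kind has no easy route in which the old and the new bond trade places smoothly, and it expected the cramped bridge to add to the cost. The barrier should therefore be high. The forecaster judged the product to be the poorer of the two molecules, because the conjugated enol and dione system would be given up for a ketene and an isolated aldehyde. A step that costs energy overall should, the forecaster argued, have its transition state shifted toward the product side. It expected the old bond to C4 to be well stretched there and the new bond to C2 to be already the tighter of the two contacts.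

Now to the optimised structures, geometry before energy. The four atoms C8, C4, C5 and C2 do close a ring at the saddle point, with the oxygen atoms outside it. For reference, the bond that has to go starts with C4-C8 at 1.53 Å at the reactant end of the path, and the bond that has to be made ends with C8-C2 at 1.52 Å at the product end of the path. At the top of the path the migrating carbon has C8-C2 at 1.94 Å at the transition state. On this new contact, the forecast of 1.95 Å for C8-C2 was 0.01 Å too long, which counts as a hit. The other side of the bridge shows C4-C8 at 1.91 Å. The forecast of 2.15 Å for C4-C8 was 0.24 Å too long.

Distances tell only part of how far a bond has come, and bond orders fill in the rest. A word on definitions: the charges are IAO charges and the bond orders are of Wiberg's kind, in the IAO basis, at B3LYP-D3(BJ)/def2-SVP. The bridge carries a bond order of 0.45 for C8-C2 at the transition state and a bond order of 0.45 for C4-C8. Counted as progress, C8-C2 stands at 47% of its change in bond order, and C4-C8 stands at 54% of its change in bond order. The backbone of the ring has a bond order of 1.12 for C4-C5 and a bond order of 1.21 for C5-C2. As for the course of the path, the path runs in one stage, and along the path C4-C8 and C8-C2 change together. For the pair as a whole, the two forming and breaking bonds have made 51% of their change in bond order on average at the transition state. Where the saddle point lies between the two ends: the blind forecast that the transition state would be late does not hold: the saddle point is central.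

That leaves the energies, and they need a convention: the level is M06-2X/def2-TZVP//B3LYP-D3(BJ)/def2-SVP in the gas phase and the energies are given in electronic energy, unless something else is named; a barrier is counted from the minimum at the reactant end of the path. The balance between the two ends of the path is a reaction energy in electronic energy between the minima at the two ends of the path at M06-2X/def2-TZVP//B3LYP-D3(BJ)/def2-SVP in the gas phase that comes to 12.9 kcal/mol. For the climb itself, three functionals were applied to the same geometries. One of them yields a barrier in electronic energy above the minimum at the reactant end of the path at B3LYP-D3(BJ)/def2-SVP in the gas phase that comes to 79.9 kcal/mol. A second one puts out a barrier in electronic energy above the minimum at the reactant end of the path at ωB97M-V/def2-TZVP//B3LYP-D3(BJ)/def2-SVP in the gas phase that comes to 76.4 kcal/mol. The third, the reference for this account, has a barrier in electronic energy above the minimum at the reactant end of the path at M06-2X/def2-TZVP//B3LYP-D3(BJ)/def2-SVP in the gas phase that comes to 74.8 kcal/mol. Against that number, the blind forecast of 48.0 kcal/mol for the barrier in electronic energy above the minimum at the reactant end of the path at M06-2X/def2-TZVP//B3LYP-D3(BJ)/def2-SVP in the gas phase was 26.8 kcal/mol too low.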